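Bonds to make and break, straight from the drawing `CN(C)[C@H]1[C@H](C#N)[C@@H:1]2[CH:4]=[CH:5][C@H:3]1[C:2](=O)[O:9]2>>O=[C:2]=[O:9].CN(C)[C@H]1[C@H](C#N)[CH:1]=[CH:4][CH:5]=[CH:3]1`: C3-C2 and C1-O9 break, and no pair of atoms gets a bond it lacked on the left.

The step drawn here, read from left to right, is a retro-Diels-Alder loss of carbon dioxide from the bicyclic adduct of a 2-pyrone and an alkene.

Left side first, one molecule: a bicyclic cage with C1 and C3 as bridgeheads, each carrying one hydrogen. Three two-atom bridges join them. One is the double-bonded pair C4 and C5, with C4 on C1 and C5 on C3. One is the cyclic ester link, with O9 on C1 and the carbonyl carbon C2 on C3. The third is a saturated pair of ring carbons: the one on C1 bears the cyano group, the one on C3 bears the dimethylamino group. Any two bridges make a six-membered ring. Note for later: the two broken bonds are the two ends of the ester bridge, one at each bridgehead.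

Right side, two molecules. One is carbon dioxide, made of C2, O9 and the carbonyl oxygen; O9-C2 rises to a double bond. The other is a cyclohexadiene, a six-membered carbon ring. In it C4-C1 rises to a double bond, C3-C5 rises to a double bond, and C5-C4 drops to a single bond.

Both levels are run on one set of geometries, from B3LYP-D3(BJ)/def2-SVP; by reaction energy is meant the difference between the separate, relaxed molecules of the two sides; the comparison is of electronic energies in the gas phase.

The reaction energy of this step is -8.4 kcal/mol at B3LYP/def2-SVP, -2.6 kcal/mol at B3LYP-D3(BJ)/def2-SVP: the reaction energy shifts by +5.8 kcal/mol.

Within the class, over 384 counted steps, the same change of level shifts the reaction energy by +6.2 kcal/mol in the median, by +5.5 kcal/mol to +7.2 kcal/mol in eight of ten; this step is among those counted and lies inside that span.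

On a further step of the class, the class's rule gives that step's reaction energy at B3LYP-D3(BJ)/def2-SVP as the one at B3LYP/def2-SVP plus 6.2 kcal/mol, usually to within 1.0 kcal/mol (how far that span reaches from its median); the margin tells how well the one level can stand in for the other in this class, not how accurate either is.

This step by the rule: -8.4 kcal/mol plus 6.2 kcal/mol comes to -2.2 kcal/mol; the calculation at B3LYP-D3(BJ)/def2-SVP has -2.6 kcal/mol; the two values lie 0.4 kcal/mol apart, inside the margin.

How often such an estimate holds was counted on some computed cases of the class; for further cases it may hold less often.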